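What the forecaster could see were the structures, the bonds that change, the level and the medium; it could see no number of the calculation, neither an energy nor a length. The reaction as drawn is `COC(=O)C[N+:7](=[CH2:3])[O-:9].C[CH:2]=[CH2:6]>>COC(=O)C[N:7]1[CH2:3][CH2:6][C@@H:2](C)[O:9]1`. The step drawn here, read from left to right, is a 1,3-dipolar cycloaddition of a nitrone to an alkene. Partner A is `[CH2:3]=[N+:7]([O-:9])CC(=O)OC`, which bears C3, N7 and O9, and partner B is `[CH2:6]=[CH:2]C`, which bears C2 and C6.

Partner A carries a formal positive charge on N7 and a formal negative charge on O9. N7 also bears a methylene arm that ends in the methyl ester group, and C3 is a bare methylene end. Partner B has a methyl group on C2, and C6 is its terminal methylene end. Two bonds form: C3-C6 and O9-C2. The product holds a five-membered ring of N7, C3, C6, C2 and O9, with the ester arm still on N7 and the methyl group still on C2. C3-N7 drops to a single bond, and C6-C2 drops to a single bond.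

The forecaster reasoned that the methylene arm kept the ester group out of conjugation with the dipole. It thought the ester would exert a mild inductive pull and would lower the frontier orbitals of the nitrone slightly. The forecaster judged partner B to be an electron-neutral or slightly donating alkene. The forecaster concluded that the nitrone was weakly activated and that the pair would face a barrier typical of an unactivated nitrone and alkene. The forecaster reasoned that O9 was the softer terminus and that it attacked the methyl-bearing C2, but was probably mistaken in taking C2 for the more electron-rich carbon, since the methyl group pushes π density towards C6. It concluded that O9-C2 would be the longer of the two forming bonds at the saddle point. It expected both bonds to stay long against their final values, and it judged the transition state early.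

The computed path has a single imaginary frequency of 407i cm-1 at its saddle point. The path runs in one stage.

How high is that saddle point? What follows is electronic energy at ωB97X-D/def2-TZVP on geometries from B3LYP-D3(BJ)/def2-SVP in the gas phase, with each barrier counted from the separated molecules, wherever nothing else is named. This step's numbers are for its endo transition state, which lies above the exo one. Level after level on the same structures (the saddle point and the minima on both sides, from B3LYP-D3(BJ)/def2-SVP), the barrier in electronic energy above the separated molecules in the gas phase reads 6.5 kcal/mol at B3LYP-D3(BJ)/def2-SVP, 12.5 kcal/mol at M06-2X/def2-TZVP, 5.4 kcal/mol at PBE0-D3(BJ)/def2-SVP, 11.7 kcal/mol at ωB97X-D/6-311+G(d,p) and 13.3 kcal/mol at ωB97X-D/def2-TZVP. The blind forecast of 16.0 kcal/mol for the barrier in electronic energy above the separated molecules at ωB97X-D/def2-TZVP//B3LYP-D3(BJ)/def2-SVP in the gas phase was 2.7 kcal/mol too high.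

The energy of shaping the two partners is the next question. The electronic distortion energy of partner A at B3LYP-D3(BJ)/def2-SVP in the gas phase, 13.8 kcal/mol, is larger than that of partner B, 7.4 kcal/mol. Set against these costs stands an electronic interaction energy of -14.6 kcal/mol between the two distorted partners at the transition state at B3LYP-D3(BJ)/def2-SVP in the gas phase. The frontier orbitals of the separate partners give a further reading. The gap from the HOMO of partner A to the LUMO of partner B at B3LYP-D3(BJ)/def2-SVP, 6.5 eV, and the gap from the HOMO of partner B to the LUMO of partner A at B3LYP-D3(BJ)/def2-SVP, 6.3 eV, are about the same. One more reading of the barrier comes next. At B3LYP-D3(BJ)/def2-SVP, in electronic energy, the SMD (solvation model based on density) continuum model of acetonitrile in place of the gas phase raises the barrier, counted from the separated molecules, by 3.2 kcal/mol. For the second solvent, at B3LYP-D3(BJ)/def2-SVP, in electronic energy, the SMD (solvation model based on density) continuum model of toluene in place of the gas phase raises the barrier, counted from the separated molecules, by 1.9 kcal/mol. The step as a whole comes out at a -35.6 kcal/mol reaction energy in electronic energy between the separate, relaxed molecules of the two sides at ωB97X-D/def2-TZVP//B3LYP-D3(BJ)/def2-SVP in the gas phase.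

Geometry at the saddle point comes next. The optimised structure has C3-C6 at 2.19 Å at the transition state. The forecast of 2.20 Å for C3-C6 was 0.01 Å too long, which counts as a hit. On the oxygen side of the ring, the same structure has O9-C2 at 2.19 Å. The forecast of 2.35 Å for O9-C2 was 0.16 Å too long. The finished ring has C3-C6 at 1.53 Å at the product end of the path and O9-C2 at 1.45 Å.

Lengths are one measure of these bonds, and electron counts across them are another. Charges are IAO charges and bond orders are Wiberg bond orders in the IAO basis, at B3LYP-D3(BJ)/def2-SVP. The two new contacts stand at a C3-C6 bond order of 0.38 at the transition state and an O9-C2 bond order of 0.30. The bonds inherited from the partners show a C3-N7 bond order of 1.38, a C6-C2 bond order of 1.56 and an N7-O9 bond order of 1.21. The motion across the saddle point can be apportioned as well. Of the stretching of the two forming bonds in the imaginary mode, C3-C6 makes up 66%. Progress along the bond orders is the remaining measure. C3-C6 has covered 39% of the way to its product bond order at the transition state, and O9-C2 has covered 33% of the way to its product bond order. The two forming bonds have made 36% of their change in bond order on average.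

Now the position of the saddle point on the path as a whole. The blind forecast that the transition state would be early holds: the saddle point is early.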